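The ring of atoms in which the bonds change is read from the reaction as drawn: `N[CH:2]=[O:7].NNC[CH3:9]>>NNC[CH2:9][CH:2](N)[OH:7]`. A class here gathers steps in which the same bonds change; in this step a carbon-carbon bond forms, a hydrogen-oxygen bond forms, a carbon-hydrogen bond breaks and a carbon-oxygen double bond becomes a single bond; its fellow members are steps that start from two molecules, from a public data set, recomputed here. The sorting looks at the changing bonds and at which of them share an atom, at nothing beyond in the molecules; the members hold up to 10 non-hydrogen atoms.

One molecule, `N[CH:2]=[O:7]`, is formamide. Its reacting carbon, C2, bears one hydrogen, an amino group and O7, which is doubly bonded to C2 and carries no hydrogen. The other molecule, `[CH3:9]CNN`, is ethylhydrazine, a two-carbon chain with the hydrazine group on one end. Its reacting carbon is the methyl carbon at the far end of that chain, C9, and H9 is one of the three hydrogens on C9. The neighbour of C9 is the methylene carbon that carries the hydrazine group. At the saddle point the ring holds four atoms: C2, O7, H9 and C9. Within this ring C9-H9 breaks, C2-C9 forms, O7-H9 forms and C2-O7 drops to a single bond. The product, `NNC[CH2:9][CH:2](N)[OH:7]`, joins the two molecules through the new bond C2-C9. In it C2 bears C9, the amino group, one hydrogen and the hydroxyl oxygen O7, which now carries the former H9. C9 bears C2, the methylene carbon and two hydrogens.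

One level throughout, B3LYP-D3(BJ)/def2-SVP, gas phase, geometries and harmonic frequencies included; in this class two molecules meet at the saddle point; each barrier is taken from the separated molecules. At absolute zero the vibrations still hold energy, the zero-point energy; its change up to the saddle point corrects the electronic barrier. For this step the calculation gives 72.0 kcal/mol in electronic energy and 70.6 kcal/mol with zero-point energy: its correction is -1.4 kcal/mol. 86 steps of the class are counted: their median correction is -2.0 kcal/mol, and four of five run from -2.9 kcal/mol to -1.0 kcal/mol; this step's correction lies inside that range. The rule to carry over: electronic barrier less 2.0 kcal/mol gives the barrier with zero-point energy, within 1.0 kcal/mol for at least four in five counted steps. On this step the rule predicts 70.0 kcal/mol, the calculation finds 70.6 kcal/mol, 0.6 kcal/mol away, inside the margin.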